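Take this step: `C/[N+:5]([CH2-:8])=[CH:4]/C#N.CC(=O)[C:2]#[CH:3]>>CC(=O)[C:2]1=[CH:3][CH2:8][N:5](C)[C@@H:4]1C#N`. The step drawn here, read from left to right, is a 1,3-dipolar cycloaddition of an azomethine ylide to an alkyne.

Which bonds have to be made and broken? C4-C2 and C8-C3 are the two that form, and no bond breaks outright. C2-C3 is a triple bond in the alkyne and a double bond in the product, and C4-N5 goes from a double bond to a single bond. Now, what carries those bonds? Start with the ylide on the left. There N5 bears a methyl group and a formal positive charge. It is joined to C8, a methylene end with a formal negative charge, and it is double-bonded to C4, a carbon with one hydrogen and a cyano group. What about the other molecule? It is a short alkyne: you find C3 at its terminus, bearing one hydrogen, while C2 bears an acetyl group, attached through its carbonyl carbon. Which ends pair up? C4, the cyano-bearing end of the ylide, meets C2, the acetyl-bearing end of the alkyne, and the methylene end C8 meets C3, the end with the hydrogen. What do you get on the right? You get a five-membered ring of N5, C4, C2, C3 and C8. C4 now bears its cyano group and hydrogen as the one stereocentre drawn, and N5, still with its methyl group, carries no formal charge.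

Counted from the complex of the two partners: electronic energies, gas phase, geometries from B3LYP-D3(BJ)/def2-SVP throughout. The barriers here count from the complex to which the two molecules first bind: at M06-2X/def2-TZVP it lies 9.0 kcal/mol below them, and from them the barrier would read -2.8 kcal/mol, a negative number. The barrier of this step: 6.2 kcal/mol at M06-2X/def2-TZVP; 6.0 kcal/mol at ωB97M-V/def2-TZVP; the move, -0.2 kcal/mol. That move has a median of -0.5 kcal/mol in its class (137 steps computed alike) and runs from -0.9 kcal/mol to -0.2 kcal/mol in eight of ten: this step lies at the upper edge of that span. The barrier at M06-2X/def2-TZVP with the class's median added came within 0.4 kcal/mol of the barrier at ωB97M-V/def2-TZVP in eight of ten or more of these steps: allow for as much on a next step of the class. On this step itself 6.2 kcal/mol with the median added gives 5.7 kcal/mol, 0.3 kcal/mol from the 6.0 kcal/mol at ωB97M-V/def2-TZVP: within that allowance; without the median added the miss is 0.2 kcal/mol; this step is one of the 137 steps counted.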